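The question is which bonds change in the step `Fc1c(F)c(F)c([C@@H:4]2[CH2:8][CH:5]=[N:1]2)c(F)c1F>>Fc1c(F)c(F)c(/[CH:4]=[N:1]\[CH:5]=[CH2:8])c(F)c1F` and how high the barrier of that step is.

The reactant has a ring of four members, three carbons and one nitrogen. C4 carries one hydrogen and the pentafluorophenyl group, and it is the one stereocentre as drawn. C8, next to C4, is a methylene group with two hydrogens and no further substituent. C5, next to C8, carries one hydrogen and is double-bonded to N1. N1 closes the ring by its single bond to C4 and carries no substituent. So the pentafluorophenyl group stands on a carbon bonded to nitrogen and to the methylene group, and the one double bond of the ring lies between N1 and C5.

Which ring bond goes? The product is an open chain, so one ring bond must break, and the drawn chain answers which: C4 is bonded to N1, N1 to C5 and C5 to C8, with C4 and C8 no longer joined. Thus C8-C4 breaks. That is the one bond lost in this step, and no new bond forms between atoms that were apart in the reactant. The other three ring bonds stay in place and change their order. C8-C5 rises to a double bond, which turns the methylene carbon into the end of a vinyl group. N1-C4 rises to a double bond, and C4 still holds its hydrogen and the pentafluorophenyl group. C5-N1 drops to a single bond. The reactant has one double bond outside the pentafluorophenyl ring and the product has two, joined through N1 and C5. Every hydrogen stays on its carbon: C4 and C5 keep one each and C8 keeps two. C4 is a stereocentre in the reactant and a doubly bonded carbon in the product.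

Energies are electronic, at B3LYP-D3(BJ)/def2-SVP; the barrier is counted from the minimum at the reactant end of the path; each number in a solvent rests on single points at the gas-phase geometries and is set against the gas phase; 0.5 kcal/mol or less counts as about the same. In the calculation, this ring opening has a barrier of 35.6 kcal/mol in the gas phase. The conductor-like model raises the barrier by 0.4 kcal/mol in acetonitrile and raises it by 0.2 kcal/mol in toluene: both count as about the same as in the gas phase. SMD raises the barrier by 1.3 kcal/mol in acetonitrile and raises it by 1.0 kcal/mol in toluene. For acetonitrile SMD leaves the barrier 0.9 kcal/mol above the conductor-like model's, the larger of the two gaps between the models. By charge is meant the IAO charge. The labelled atoms are N1, the ring nitrogen, C4, the carbon bearing the pentafluorophenyl group, C5, the carbon double-bonded to N1 in the reactant, and C8, the methylene carbon; at them C8-C4 breaks, C8-C5 rises to a double bond, N1-C4 rises to a double bond, and C5-N1 drops to a single bond. At the transition state the labelled atoms bear about as much charge, signs aside, as at the reactant end of the path. In every 100 steps computed alike whose labelled atoms bear about as much charge, signs aside, at the transition state, acetonitrile in the conductor-like model lowers the barrier in 51, raises it in 16 and leaves it about the same in 33: this step belongs to the 33 with about the same barrier; in SMD acetonitrile raises this step's barrier.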